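Which bonds change between the labelled atoms of this selenium compound, and what barrier does the step carry in two calculations? In `C[Se@@:9](=[O:6])[CH2:4]/[CH:7]=[CH:2]/c1ccoc1>>C[Se:9][O:6][C@@H:2](c1ccoc1)[CH:7]=[CH2:4]`, the left side has Se9 bearing a methyl group, the oxygen O6 and the methylene carbon C4, and Se9 is drawn as a stereocentre. C4 is joined to the alkene carbon C7, which bears one hydrogen. The other alkene carbon, C2, bears one hydrogen and a furan ring, joined through a ring carbon that has no bond to the ring oxygen. The double bond is drawn with C4 and the furan ring trans. As drawn, from left to right, this step is a [2,3]-sigmatropic rearrangement of an allylic sulfoxide or selenoxide (the Mislow-Evans type).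

The chain of reacting atoms runs O6, Se9, C4, C7, C2, and its two ends, O6 and C2, have no bond between them in the reactant. In this step the bond C2-O6 forms and the bond C4-Se9 breaks. Between the carbons, C7-C4 rises to a double bond and C2-C7 drops to a single bond. The bond Se9-O6 drops to a single bond as well. At the saddle point these reacting atoms form a ring of five atoms. The methyl group stays on Se9, and the furan ring stays on C2 with its own bonds unchanged.

The product has a new carbon-oxygen bond at C2, which is now the drawn stereocentre and bears O6, the furan ring, a vinyl group and one hydrogen. C4 is the methylene end of that vinyl group, and Se9 bears only the methyl group and O6. Geometries from B3LYP-D3(BJ)/def2-SVP; on them electronic energies in the gas phase, barriers from the reactant at its lowest located minimum. Between M06-2X/def2-TZVP and ωB97M-V/def2-TZVP this step's barrier moves by -0.5 kcal/mol: from 17.0 kcal/mol to 16.5 kcal/mol. Of its class 99 steps are computed alike: for them that move has a median of +0.4 kcal/mol, and eight of ten lie between -0.2 kcal/mol and +1.0 kcal/mol: this step lies under the lower end of that span. A small median move, +0.4 kcal/mol: what counts on a next step of this class computed alike is the allowance, 0.6 kcal/mol around the barrier at M06-2X/def2-TZVP with the median added: it held in eight of ten or more of these steps. For this step the sum is 17.4 kcal/mol and the barrier at ωB97M-V/def2-TZVP 16.5 kcal/mol: 0.9 kcal/mol apart, outside the allowance; with nothing added the two barriers lie 0.5 kcal/mol apart; this step is itself among the 99 steps counted.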